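The bonds to be made and broken are what we want from this drawing, so let us put it on the board: `CC(C)[C:10](=[O:2])[CH:6]=[C:1]=[O:3].CO[C:5]#[CH:7]>>CO[c:5]1[c:1](=[O:3])[cH:6][c:10](C(C)C)[o:2][cH:7]1`. Two bonds form, O2-C7 and C1-C5, and the drawing marks none that breaks.

The step drawn here, read from left to right, is a [4+2] cycloaddition of an alpha-oxoketene with an alkyne to a 4H-pyran-4-one.

Let us walk along the two partners atom by atom. In `CC(C)[C:10](=[O:2])[CH:6]=[C:1]=[O:3]` the ketene unit runs from O3 through C1 to C6, and C6 is joined to C10, which carries O2 as a ketone oxygen and also the isopropyl group. In `CO[C:5]#[CH:7]` a triple bond joins C5, which carries the methoxy group, to C7, which carries a hydrogen. The new links tie O2 to C7 and C1 to C5, so the chain O2, C10, C6, C1 closes through C5 and C7 into a ring. The product `CO[c:5]1[cH:7][o:2][c:10](C(C)C)[cH:6][c:1]1=[O:3]` has a six-membered ring. Inside that ring the drawing also asks for other changes: O2-C10 drops to a single bond, C10-C6 rises to a double bond, C6-C1 drops to a single bond, and C5-C7 drops from a triple to a double bond. O3 stays on C1 as a carbonyl oxygen, the methoxy group stays on C5, and the isopropyl group stays on C10.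

We fix our conventions on the corner of the board. Bond orders are Wiberg bond orders in the IAO basis. What follows is electronic energy at B3LYP-D3(BJ)/def2-SVP in the gas phase wherever nothing else is named, with each barrier counted from the complex of the two partners.

Where do O2, C7, C1 and C5 stand near the start of the stretch in which the bonds change? At 2% of the stretch of the path in which the bonds change the electronic energy at B3LYP-D3(BJ)/def2-SVP in the gas phase is 16.2 kcal/mol above the complex of the two partners, with O2-C7 at 2.39 Å (bond order 0.05), C1-C5 at 2.51 Å (0.07).

Where does the transition state lie? The transition state comes at 33% of the stretch of the path in which the bonds change.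

How high does it stand? The calculation gives a barrier of 22.6 kcal/mol in electronic energy above the complex of the two partners at B3LYP-D3(BJ)/def2-SVP in the gas phase. Beside it stands a barrier of 29.4 kcal/mol in electronic energy above the complex of the two partners at ωB97M-V/def2-TZVP//B3LYP-D3(BJ)/def2-SVP in the gas phase.

How far have the bond changes come at that point? Judged by how far the bond changes have come at the transition state, 24% on average (under 40% early, over 60% late), the transition state is early; the per cent of the stretch says where it lies on the way, which is another measure. The path runs in one stage.

Now we return to the same four atoms, O2 and C7, C1 and C5. At 49% of the stretch of the path in which the bonds change the electronic energy at B3LYP-D3(BJ)/def2-SVP in the gas phase is 17.4 kcal/mol above the complex of the two partners, with O2-C7 at 2.04 Å (bond order 0.44), C1-C5 at 1.91 Å (0.54).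

The point at 49% of that stretch is not the path's end: its energy stands 79.6 kcal/mol above the minimum at the product end of the path. The path carries a reaction energy in electronic energy between the minima at the two ends of the path at B3LYP-D3(BJ)/def2-SVP in the gas phase that comes to -62.2 kcal/mol.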